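Start with the ring of five reacting atoms at the saddle point of this step, `[CH2:8]=[S+:2][O-:9].C/[CH:1]=[CH:5]\c1cccc([N+](=O)[O-])c1>>C[C@H:1]1[CH2:8][S:2][O:9][C@H:5]1c1cccc([N+](=O)[O-])c1`: C8, S2, O9, C5 and C1. As drawn, from left to right, this step is a 1,3-dipolar cycloaddition of a sulfine (a thiocarbonyl oxide) to an alkene.

Walk round the drawing with me. On the left, C8 is a methylene end doubly bonded to S2, and O9 is singly bonded to S2, with a formal positive charge on sulfur and a formal negative charge on oxygen. On the right stands the alkene: C1 bears the methyl group, and C5 bears the aryl ring with its nitro group. What must change? Two bonds form, C8-C1 and O9-C5. C1-C5 drops to a single bond, and so does C8-S2. The product is a five-membered ring with sulfur and oxygen next to each other, the methyl group on C1 and the aryl ring on C5. The saddle point is the endo one, with the methyl group as the reference group.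

Where does the geometry come from? The saddle point and the minima on both sides were optimised at B3LYP-D3(BJ)/def2-SVP, and every other level here is a single point on those geometries. That leaves you two open questions. How high does the saddle point stand over the separated molecules? And how far does that number differ from level to level?

What follows is electronic energy at B3LYP-D3(BJ)/def2-SVP in the gas phase wherever nothing else is named, with each barrier counted from the separated molecules.

Take the shifts now, beginning with the dispersion term: at B3LYP-D3(BJ)/def2-SVP, in electronic energy, the D3(BJ) dispersion term lowers the barrier, counted from the separated molecules, by 9.3 kcal/mol. The next level differs in its basis set and in the dispersion term. Going from B3LYP-D3(BJ)/def2-SVP to B3LYP/6-31G(d)//B3LYP-D3(BJ)/def2-SVP, in electronic energy in the gas phase, raises the barrier, counted from the separated molecules, by 9.8 kcal/mol. Now take a level that keeps the basis set and carries another functional. Going from B3LYP-D3(BJ)/def2-SVP to PBE0-D3(BJ)/def2-SVP//B3LYP-D3(BJ)/def2-SVP, in electronic energy in the gas phase, moves the barrier, counted from the separated molecules, by 0.2 kcal/mol, which counts as about the same. Two levels remain, each with another functional and another basis set. Going from B3LYP-D3(BJ)/def2-SVP to ωB97X-D/6-311+G(d,p)//B3LYP-D3(BJ)/def2-SVP, in electronic energy in the gas phase, raises the barrier, counted from the separated molecules, by 8.2 kcal/mol. Going from B3LYP-D3(BJ)/def2-SVP to ωB97M-V/def2-TZVP//B3LYP-D3(BJ)/def2-SVP, in electronic energy in the gas phase, raises the barrier, counted from the separated molecules, by 11.8 kcal/mol.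

What are the barriers themselves? Keep the same order of levels in mind. The series opens with a barrier in electronic energy above the separated molecules at B3LYP-D3(BJ)/def2-SVP in the gas phase that comes to 7.5 kcal/mol. Next stands a barrier in electronic energy above the separated molecules at B3LYP/def2-SVP//B3LYP-D3(BJ)/def2-SVP in the gas phase that comes to 16.9 kcal/mol. You then meet a barrier in electronic energy above the separated molecules at B3LYP/6-31G(d)//B3LYP-D3(BJ)/def2-SVP in the gas phase that comes to 17.4 kcal/mol. The series continues with a barrier in electronic energy above the separated molecules at PBE0-D3(BJ)/def2-SVP//B3LYP-D3(BJ)/def2-SVP in the gas phase that comes to 7.7 kcal/mol. Then comes a barrier in electronic energy above the separated molecules at ωB97X-D/6-311+G(d,p)//B3LYP-D3(BJ)/def2-SVP in the gas phase that comes to 15.7 kcal/mol. The series closes with a barrier in electronic energy above the separated molecules at ωB97M-V/def2-TZVP//B3LYP-D3(BJ)/def2-SVP in the gas phase that comes to 19.3 kcal/mol.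

Now turn to the two ends of the path. What separates the two reactants from the product? In the same order, the calculation opens with a -44.6 kcal/mol reaction energy in electronic energy between the separate, relaxed molecules of the two sides at B3LYP-D3(BJ)/def2-SVP in the gas phase. Next stands a -37.2 kcal/mol reaction energy in electronic energy between the separate, relaxed molecules of the two sides at B3LYP/def2-SVP//B3LYP-D3(BJ)/def2-SVP in the gas phase. You then meet a -36.4 kcal/mol reaction energy in electronic energy between the separate, relaxed molecules of the two sides at B3LYP/6-31G(d)//B3LYP-D3(BJ)/def2-SVP in the gas phase. The series continues with a -51.9 kcal/mol reaction energy in electronic energy between the separate, relaxed molecules of the two sides at PBE0-D3(BJ)/def2-SVP//B3LYP-D3(BJ)/def2-SVP in the gas phase. Then comes a -44.4 kcal/mol reaction energy in electronic energy between the separate, relaxed molecules of the two sides at ωB97X-D/6-311+G(d,p)//B3LYP-D3(BJ)/def2-SVP in the gas phase. The series closes with a -36.4 kcal/mol reaction energy in electronic energy between the separate, relaxed molecules of the two sides at ωB97M-V/def2-TZVP//B3LYP-D3(BJ)/def2-SVP in the gas phase.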